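`C1CC1[C@H:6]1[N:5]=[CH:4][CH2:7]1`

C6 carries the cyclopropyl group and one hydrogen. Its neighbours in the ring are N5, which bears nothing beyond its two ring bonds, and C7, a methylene carbon. C4 is the remaining ring atom: it holds one hydrogen and stands between N5 and C7. The cyclopropyl group is the one substituent on the skeleton; everything else on the reacting atoms is hydrogen.

The reactant, `C1CC1[C@H:6]1[N:5]=[CH:4][CH2:7]1`, is a four-membered ring with one nitrogen and one carbon-nitrogen double bond. That double bond lies between C4 and N5, while C6 and C7 are the saturated carbons of the ring. C6 is drawn as a stereocentre.

The whole change as drawn is `C1CC1[C@H:6]1[N:5]=[CH:4][CH2:7]1>>C1CC1/[CH:6]=[N:5]\[CH:4]=[CH2:7]`. C7-C6 breaks, and this opens the ring. In the same step, C7-C4 rises to a double bond, N5-C6 rises to a double bond, and C4-N5 drops to a single bond. The four atoms stay linked in their ring sequence, cut at one place: C6, N5, C4, C7.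

The product, `[CH2:7]=[CH:4]/[N:5]=[CH:6]\C1CC1`, is an open chain with a carbon-nitrogen double bond and a carbon-carbon double bond, joined through the single bond at nitrogen. The cyclopropyl group ends up where it started, on C6, which keeps its hydrogen and now stands at one end of the chain; the stereocentre is gone. C4 keeps its hydrogen, and C7 keeps both of its hydrogens as the methylene end of the chain. As drawn, the cyclopropyl group and C4 stand on the same side of the double bond between C6 and N5, the (Z) form. The three-membered ring of the cyclopropyl group keeps all its bonds.

This reaction's class has a card, which rests on 44 reactions of our own computing; each is, as drawn, a four-electron ring opening of a 1-azetine, and has a path that joins its two ends; all of them are computed here along the path that forms the new carbon-nitrogen double bond in the (Z) form, and start from a 1-azetine with a group at position 4, the saturated carbon on nitrogen. Energies are electronic energies at ωB97M-V/def2-TZVP//B3LYP-D3(BJ)/def2-SVP in the gas phase; a barrier counts from the minimum at the reactant end of the path. From 35.7 kcal/mol to 42.9 kcal/mol run the middle eight tenths of the card's barriers; the median of all is 39.2 kcal/mol. Tried on its own members, each left out in turn, the median of the others misses the calculated barrier by 1.9 kcal/mol on the mean; 68% of these estimates lie within two kcal/mol. This reaction's own estimate, made without it, is 39.2 kcal/mol. Its calculated barrier is 39.4 kcal/mol. Among the card's barriers this one lies inside the span that holds eight of ten. The estimate is 0.2 kcal/mol too low; this miss is smaller than the card's mean error, 1.9 kcal/mol. At the saddle point, C7-C6 measures 2.13 Å to 2.17 Å in eight of ten of the card's reactions, 2.16 Å by the card's estimate and 2.15 Å in the calculation. Judged by how far the bond changes have come, the transition state is central.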